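In `C=CC[C@@H]1C[C@@H:3]2[C:5](C(=O)OC)=[CH:9][C@H:2]1[C:4](=O)[O:7]2>>C=CC[C@@H]1C[CH:3]=[C:5](C(=O)OC)[CH:9]=[CH:2]1.O=[C:4]=[O:7]` the bonds to be broken are C2-C4 and C3-O7, and no new bond joins atoms that were apart in the reactant. The reactant is a lactone and a methyl ester in one molecule, and it holds a six-membered carbon ring. Going round that ring from C2, the atoms are C9, C5, C3, a methylene carbon and a methine carbon, which closes back to C2. C9 and C5 are joined by the one double bond of the ring. C4 and O7 form a two-atom link across the ring: C2 is bonded to the carbonyl carbon C4, C4 to O7, and O7 to C3. C4 carries a carbonyl oxygen besides O7. C5 bears the ester group and stands next to C3. C2, C3 and C9 each bear one hydrogen. The methine carbon next to C2 bears an allyl group, and the methylene carbon stands next to C3. C4 and O7 leave as carbon dioxide, in which O7-C4 rises to a double bond. Within the ring, C9-C5 drops to a single bond, and C2-C9 and C5-C3 each rise to a double bond. The ring product is a cyclohexadiene, in which C2 and C3 are now alkene carbons.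

As drawn, this reaction is a retro-Diels-Alder loss of carbon dioxide from the bicyclic adduct of a 2-pyrone and an alkene; a card (the numbers of one class's reactions, counted together) of that class is counted over 57 such reactions that we have computed ourselves; they all start from the adduct of 2-pyrone, methyl 2-pyrone-3-carboxylate or methyl 2-pyrone-5-carboxylate, and a monosubstituted alkene. At ωB97M-V/def2-TZVP//B3LYP-D3(BJ)/def2-SVP in the gas phase, all energies are electronic; a barrier counts from the minimum at the reactant end of the path. The card's median barrier is 38.5 kcal/mol, and eight of ten of its barriers lie between 35.9 kcal/mol and 39.8 kcal/mol. How far the median of the others carries as an estimate, the members show: left out in turn and given it, they are missed by 1.1 kcal/mol on the mean; for 81% of them it lies within two kcal/mol. Estimated from the other members alone, this reaction's barrier is 38.5 kcal/mol. Calculated, this reaction's barrier is 37.3 kcal/mol. This reaction's barrier falls inside the span of eight of ten of the card's barriers. By 1.2 kcal/mol the estimate is too high: a miss about as large as the card's mean error, 1.1 kcal/mol. At the saddle point, in eight of ten of the card's reactions C2-C4 measures between 1.79 Å and 1.84 Å; the card's estimate is 1.83 Å, the calculated length 1.82 Å; in eight of ten of the card's reactions C3-O7 measures between 2.12 Å and 2.19 Å; the card's estimate is 2.14 Å, the calculated length 2.15 Å.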